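What barrier and what transition state belong to the step `N#Cc1cccc([C:5]#[N+:2][O-:4])c1.C/[CH:6]=[CH:1]/C=O>>C[C@@H:6]1[O:4][N:2]=[C:5](c2cccc(C#N)c2)[C@H:1]1C=O`?

The forecaster thought of a dipolar cycloaddition on seeing the two structures. It reasoned that the barrier would reflect the cost of bending the linear dipole and pyramidalising the alkene carbons, offset by stabilising overlap between the dipole orbitals and the alkene. The forecaster argued that the aldehyde would make the alkene electron-poor and, mistakenly, that it would give C1 the dominant coefficient in the empty orbital, a coefficient that in fact lies on the β carbon, C6. It also mistook C5 for the nucleophilic end of the filled dipole orbital, which in a nitrile oxide is the oxygen, and so reasoned that the C5-C1 contact should be the shorter one at the saddle point. The forecaster expected the O4-C6 contact to stay noticeably longer. It judged that both contacts would remain well above the final bond lengths, so the transition state should be early. The meta cyano group on the aryl ring was thought to damp the supposed push of C5 slightly. The forecaster concluded that the barrier should stay in the ordinary range for an aryl partner adding to a conjugated enal.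

The drawn structures fix the bookkeeping. Two bonds form, C5-C1 and O4-C6, and C1-C6 drops to a single bond. In the drawn reactant N2 carries a positive formal charge and O4 a negative one. Both charges are gone in the product, where N2 is doubly bonded to C5 and singly bonded to O4. The product ring has five atoms: O4, N2, C5, C1 and C6. In that ring C5 bears the aryl ring, C1 the aldehyde group and C6 the methyl group.

In the calculation, partner A is `N#Cc1cccc([C:5]#[N+:2][O-:4])c1`, which bears N2, O4 and C5, and partner B is `C/[CH:6]=[CH:1]/C=O`, which bears C1 and C6. The path runs in one stage. In the transition state the aldehyde carbonyl group is s-trans to the reacting C1-C6 double bond, with the reacting atoms in a ring of five atoms.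

The optimised saddle point has a C5-C1 distance of 2.24 Å at the transition state. The forecast of 2.18 Å for C5-C1 is 0.06 Å shorter than the calculated value and counts as a hit. The second contact of the ring comes out as an O4-C6 distance of 2.19 Å. The forecast of 2.42 Å for O4-C6 is 0.23 Å longer than the calculated value. The closed ring then has a C5-C1 distance of 1.52 Å at the product end of the path and an O4-C6 distance of 1.46 Å.

For the extent of bonding, the bond orders are of Wiberg's kind, in the IAO basis and the charges are IAO charges, at B3LYP-D3(BJ)/def2-SVP. The saddle point carries C5-C1 with a bond order of 0.28 at the transition state and O4-C6 with a bond order of 0.27. In the framework of the two partners it also has C5-N2 with a bond order of 2.07, C1-C6 with a bond order of 1.50 and N2-O4 with a bond order of 1.39. The two forming bonds have made 29% of their change in bond order on average, alongside a synchronicity of 1.00 at the transition state. The blind forecast that the transition state would be early holds: the saddle point is early.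

Charges on the atoms of the new bonds can be set in pairs. C5 pairs a charge of 0.00 e on C5 at the reactant end of the path with a charge of 0.05 e on C5 at the transition state. O4 pairs a charge of -0.36 e on O4 at the reactant end of the path with a charge of -0.30 e on O4 at the transition state. C1 pairs a charge of -0.21 e on C1 at the reactant end of the path with a charge of -0.23 e on C1 at the transition state.

The separated partners offer two pairings of frontier orbitals, and the gap from the HOMO of partner A to the LUMO of partner B at B3LYP-D3(BJ)/def2-SVP, 5.4 eV, is larger than the gap from the HOMO of partner B to the LUMO of partner A at B3LYP-D3(BJ)/def2-SVP, 4.6 eV.

Now the energies, for which the level is ωB97M-V/def2-TZVP//B3LYP-D3(BJ)/def2-SVP in the gas phase and the energies are given in electronic energy, unless something else is named; a barrier is counted from the separated molecules. The saddle point can be taken apart into its two distorted partners: the 20.2 kcal/mol of electronic energy to distort partner A, the 5.7 kcal/mol of electronic energy to distort partner B and the electronic interaction energy of -20.8 kcal/mol between them add up to the barrier of 5.1 kcal/mol in electronic energy above the separated molecules at B3LYP-D3(BJ)/def2-SVP in the gas phase. Continuum surroundings enter next, and going from the gas phase to the SMD (solvation model based on density) continuum model of toluene at B3LYP-D3(BJ)/def2-SVP, in electronic energy, raises the barrier, counted from the separated molecules, by 2.8 kcal/mol. For the polar medium, going from the gas phase to the SMD (solvation model based on density) continuum model of acetonitrile at B3LYP-D3(BJ)/def2-SVP, in electronic energy, raises the barrier, counted from the separated molecules, by 3.5 kcal/mol. The complete step carries a -47.1 kcal/mol reaction energy in electronic energy between the separate, relaxed molecules of the two sides at ωB97M-V/def2-TZVP//B3LYP-D3(BJ)/def2-SVP in the gas phase.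

The height of the climb remains, and the barrier in electronic energy above the separated molecules in the gas phase, always with the saddle point and the minima on both sides as optimised at B3LYP-D3(BJ)/def2-SVP, comes to 5.1 kcal/mol at B3LYP-D3(BJ)/def2-SVP, 11.8 kcal/mol at B3LYP/6-31G(d), 11.0 kcal/mol at M06-2X/6-311+G(d,p), 8.9 kcal/mol at ωB97X-D/def2-SVP and 10.0 kcal/mol at ωB97M-V/def2-TZVP. The blind forecast of 12.0 kcal/mol for the barrier in electronic energy above the separated molecules at ωB97M-V/def2-TZVP//B3LYP-D3(BJ)/def2-SVP in the gas phase lies 2.0 kcal/mol over the calculated value and counts as a hit.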